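`C/[CH:6]=[C:4](\N)[NH:9][C:1]#N`

Let us start with the bonds. C6-C1 forms and N9-C1 breaks; that is the whole traffic in atoms. Here is the reactant with its labels, `C/[CH:6]=[C:4](\N)[NH:9][C:1]#N`, and here is where it ends, `[H]/[N:9]=[C:4](\N)[CH:6](C)[C:1]#N`. The cyano group hangs on N9 at the start, through its carbon C1. N9 is bonded to C4, and C4 is bonded to C6, the carbon that bears the methyl group. So the cyano carbon leaves the nitrogen and lands on the carbon two atoms along the chain.

The bonds in between have to adjust. N9-C4 rises to a double bond, and C4-C6 drops to a single bond. The amino group on C4 and the hydrogen on N9 stay where they are drawn.

At the saddle point the reacting atoms C1, N9, C4 and C6 form a ring of four atoms. All structures we are talking about, the saddle point and the minima on both sides, were optimised at B3LYP-D3(BJ)/def2-SVP; every other level is a single point on those structures.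

Now the questions for the whiteboard. How high is the climb for a cyano group that has to let go of N9 while it reaches for C6? And how much does that number depend on the level we ask?

We write the convention on the board: unless something else is named, an energy here is an electronic energy at B3LYP-D3(BJ)/def2-SVP in the gas phase, and a barrier is counted from the minimum at the reactant end of the path.

For the climb itself the optimisation level yields a barrier of 49.1 kcal/mol in electronic energy above the minimum at the reactant end of the path at B3LYP-D3(BJ)/def2-SVP in the gas phase. Across the whole step we get a -9.4 kcal/mol reaction energy in electronic energy between the minima at the two ends of the path at B3LYP-D3(BJ)/def2-SVP in the gas phase.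

We begin the tour of levels by keeping the basis set and taking away the dispersion term. That single point returns a barrier of 49.1 kcal/mol in electronic energy above the minimum at the reactant end of the path at B3LYP/def2-SVP//B3LYP-D3(BJ)/def2-SVP in the gas phase. Written as a shift, set against B3LYP-D3(BJ)/def2-SVP, B3LYP/def2-SVP//B3LYP-D3(BJ)/def2-SVP moves the barrier, counted from the minimum at the reactant end of the path, by 0.0 kcal/mol, which counts as about the same, both in electronic energy in the gas phase. The step as a whole comes out as a -8.7 kcal/mol reaction energy in electronic energy between the minima at the two ends of the path at B3LYP/def2-SVP//B3LYP-D3(BJ)/def2-SVP in the gas phase.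

Next on the board is a level with another functional and another basis set. Here we find a barrier of 52.6 kcal/mol in electronic energy above the minimum at the reactant end of the path at M06-2X/def2-TZVP//B3LYP-D3(BJ)/def2-SVP in the gas phase. As for the shift, set against B3LYP-D3(BJ)/def2-SVP, M06-2X/def2-TZVP//B3LYP-D3(BJ)/def2-SVP raises the barrier, counted from the minimum at the reactant end of the path, by 3.5 kcal/mol, both in electronic energy in the gas phase. From end to end we write down a -10.8 kcal/mol reaction energy in electronic energy between the minima at the two ends of the path at M06-2X/def2-TZVP//B3LYP-D3(BJ)/def2-SVP in the gas phase.

The remaining level shares that basis set. Its single point has a barrier of 50.3 kcal/mol in electronic energy above the minimum at the reactant end of the path at ωB97M-V/def2-TZVP//B3LYP-D3(BJ)/def2-SVP in the gas phase. For the two ends of the path it has a -12.8 kcal/mol reaction energy in electronic energy between the minima at the two ends of the path at ωB97M-V/def2-TZVP//B3LYP-D3(BJ)/def2-SVP in the gas phase. And for the shift, set against B3LYP-D3(BJ)/def2-SVP, ωB97M-V/def2-TZVP//B3LYP-D3(BJ)/def2-SVP raises the barrier, counted from the minimum at the reactant end of the path, by 1.2 kcal/mol, both in electronic energy in the gas phase.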